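Start with the drawing: `C[c:6]1nc[cH:4][n:9][n:5]1.CC[C:8]#[CH:3]>>CC[c:8]1[cH:4]cn[c:6](C)[cH:3]1.[N:9]#[N:5]`. What sits on the atoms that react? In the six-membered ring of `C[c:6]1nc[cH:4][n:9][n:5]1`, C6 carries a methyl group and has N5 as a ring neighbour, while C4 carries a hydrogen and has N9 beside it. N5 and N9 are bonded to each other. In `[CH:3]#[C:8]CC`, C8 carries an ethyl group and C3 carries a hydrogen. Which bonds have to change? Comparing the two sides of the drawing, C6-C3 and C4-C8 form, while C6-N5 and N9-C4 break. The pair N5 and N9 leaves as `N#N`. The third ring nitrogen stays in `CC[c:8]1[cH:4]cn[c:6](C)[cH:3]1`, where C3 stands between the carbon with the methyl group and the carbon with the ethyl group.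

The step drawn here, read from left to right, is a Diels-Alder reaction of a triazine or pyridazine with an alkyne in which dinitrogen leaves in the same kinetic step. From the saddle point the path followed at this level leads down to the aromatic ring and dinitrogen and passes the bicyclic adduct's geometry without stopping at a minimum.

A careful reader now wants to pin down what is being counted. When someone quotes the barrier of this step, which quantity is meant, and measured from what? How high does the saddle point stand, and what becomes of that height once vibrations and temperature enter? The convention has to come before any energy: here the level is ωB97M-V/def2-TZVP//B3LYP-D3(BJ)/def2-SVP in the gas phase, energies are told in electronic energy and a barrier is measured from the complex of the two partners, save where something else is named.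

The bare electronic surface has a barrier of 28.4 kcal/mol above the complex of the two partners, in electronic energy at ωB97M-V/def2-TZVP//B3LYP-D3(BJ)/def2-SVP in the gas phase. What happens when the vibrations are counted at their zero point? The step then shows a barrier of 28.9 kcal/mol above the complex of the two partners, in electronic energy with zero-point energy at ωB97M-V/def2-TZVP//B3LYP-D3(BJ)/def2-SVP in the gas phase. And what of the thermal terms? The calculation places the saddle point at a barrier of 27.4 kcal/mol above the complex of the two partners, in enthalpy at ωB97M-V/def2-TZVP//B3LYP-D3(BJ)/def2-SVP in the gas phase.

The next question concerns the quantity that a rate depends on. That quantity is the gap, at fixed temperature and pressure, between the saddle point and the minimum it is counted from, with vibrations and temperature included. With every mode treated as harmonic, the step carries a barrier of 32.9 kcal/mol above the complex of the two partners, in free energy (harmonic, 1 atm) at ωB97M-V/def2-TZVP//B3LYP-D3(BJ)/def2-SVP in the gas phase. Does the handling of the low modes matter? Treated after Grimme, those modes give a barrier of 31.1 kcal/mol above the complex of the two partners, in free energy (low modes after Grimme, 1 atm) at ωB97M-V/def2-TZVP//B3LYP-D3(BJ)/def2-SVP in the gas phase. And what of the standard state? The harmonic treatment comes to a barrier of 32.9 kcal/mol above the complex of the two partners, in free energy (harmonic, 1 M) at ωB97M-V/def2-TZVP//B3LYP-D3(BJ)/def2-SVP in the gas phase. The treatment after Grimme comes to a barrier of 31.1 kcal/mol above the complex of the two partners, in free energy (low modes after Grimme, 1 M) at ωB97M-V/def2-TZVP//B3LYP-D3(BJ)/def2-SVP in the gas phase.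

What lies at the end of the path, with `CCc1ccnc(C)c1` and `N#N` formed? The step has a reaction energy that comes to -95.6 kcal/mol between the minima at the two ends of the path, in electronic energy at ωB97M-V/def2-TZVP//B3LYP-D3(BJ)/def2-SVP in the gas phase. The path also shows a reaction energy that comes to -92.8 kcal/mol between the minima at the two ends of the path, in electronic energy at B3LYP-D3(BJ)/def2-SVP in the gas phase.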